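`[CH:4]#[N+:8][O-:3].C[C:1](c1ncco1)=[O:7]>>C[C@:1]1(c2ncco2)[O:3][N:8]=[CH:4][O:7]1`

`Br[C:4]#[N+:8][O-:3].C[C:1](c1ncco1)=[O:7]>>C[C@@:1]1(c2ncco2)[O:3][N:8]=[C:4](Br)[O:7]1`

Taken from left to right as drawn, the one reaction is a 1,3-dipolar cycloaddition of a nitrile oxide to a carbonyl group and so is the other.

The hydrogen member and the bromo member share one ketone on the left-hand side: C1 carries the double-bonded O7, a methyl group and an oxazole ring, attached through the ring carbon that lies between the ring nitrogen and the ring oxygen. Its partner in each member is a nitrile oxide, a chain of C4, N8 and O3 in which C4 and N8 share a triple bond, N8 bears a formal positive charge and O3 a formal negative charge. The right-hand side of each member is one molecule, with a ring of five atoms that runs C1, O3, N8, C4, O7 and back to C1; neither N8 nor O3 bears a formal charge there. Two bonds are new on that side: C4-O7 and O3-C1. C4-N8 drops to a double bond, and O7-C1 drops to a single bond. The one group that is changed stands on C4: the hydrogen member has a hydrogen atom there, the bromo member a bromine atom. On the left-hand side this group sits on the carbon end of the triple bond; on the right-hand side it sits on the ring carbon between N8 and O7. In both members, C4 is itself an atom whose bonds change.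

The four reaction energies are computed at B3LYP-D3(BJ)/def2-SVP for the gas phase; the structures of reactants and products were optimised once, at B3LYP-D3(BJ)/def2-SVP, and their harmonic frequencies come from that level too; right-hand side less left-hand side, taken between the separate, relaxed molecules of the two sides: that is either member's reaction energy; which member has the lower, that is the more negative, reaction energy is said only for differences above 1.0 kcal/mol; the zero-point-corrected energy of a molecule is its electronic energy together with what its harmonic vibrations hold at absolute zero.

In electronic energy the reaction energy of the hydrogen member is -28.0 kcal/mol and that of the bromo member -32.2 kcal/mol; the bromo member's reaction energy is the lower of the two, by 4.2 kcal/mol.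

For the reaction energy in the zero-point-corrected energy the calculation returns -23.5 kcal/mol for the hydrogen member and -29.3 kcal/mol for the bromo member; the bromo member's reaction energy is the lower of the two, by 5.8 kcal/mol.

On paper, the bromo member's reaction forwards and the hydrogen member's backwards add up to an exchange, whose energy is the bromo member's reaction energy less the hydrogen member's.

From electronic energy to the zero-point-corrected energy, +4.5 kcal/mol is the shift of the hydrogen member's reaction energy and +2.9 kcal/mol that of the bromo member's; the difference reads -4.2 kcal/mol in electronic energy and -5.8 kcal/mol in the zero-point-corrected energy and so changes by 1.6 kcal/mol.

In this class, where 42 pairs of 42 reactions are counted, the median shift of a reaction energy is 4.4 kcal/mol in size, the median change of a difference 1.2 kcal/mol; eight in ten differences change by 1.5 kcal/mol or less; a lower member is named in electronic energy in 40 pairs; in the zero-point-corrected energy that member stays lower in 40, gives way in none, and the call is too close in none; this pair is part of that count.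

On a further pair from this class, take the difference in the zero-point-corrected energy to be its value in electronic energy: within 1.5 kcal/mol of that value eight times out of ten; the lower member stays the lower in 40 of 40 pairs that can be ranked; for a single reaction energy the median shift is 4.4 kcal/mol, two times the difference's 1.2 kcal/mol or more; the accuracy of the harmonic treatment is not what these counts test.

Held against that rule, this pair's difference changes by 1.6 kcal/mol, outside the rule's 1.5 kcal/mol; and the bromo member keeps the lower reaction energy from electronic energy to the zero-point-corrected energy.

How often such an estimate holds was counted on some computed cases of the class; for further cases it may hold less often.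

B3LYP-D3(BJ)/def2-SVP puts the electronic reaction energies too high: on the same geometries ωB97M-V/def2-TZVP gives -35.8 kcal/mol for the hydrogen member and -41.5 kcal/mol for the bromo member.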